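Which bonds must be made and broken when the alkyne and the sulfenic acid of `c1ccc(C[C:5]#[CH:2])nc1.C[S:8][OH:4]>>C[S@@:8]([C:5](Cc1ccccn1)=[CH2:2])=[O:4]` combine, and what does each reacting atom carry on the two sides?

The step drawn here, read from left to right, is a syn addition of a sulfenic acid to an alkyne over five centres, giving the vinyl sulfoxide.

C2-H4 and C5-S8 are the two new bonds on the product side, and O4-H4 is the one bond that is gone. The alkyne is built on a pyridine ring, six atoms with one nitrogen among them. The ring carbon next to that nitrogen carries a methylene group, and this methylene is attached to C5. C5 is the inner carbon of the triple bond C2-C5, while C2 is the terminal carbon and bears one hydrogen. In the acid, S8 bears a methyl group and O4, and O4 bears H4. H4 passes from O4 to C2, and C2 becomes a methylene end with two hydrogens. C5 in the product is bonded to S8, to the methylene that leads to the pyridine ring, and to C2. C2-C5 is drawn triple in the alkyne and double in the product. S8 in the product is bonded to the methyl group, to C5 and to O4, and the sulfur-oxygen bond is drawn double, where the acid has it single. The product is drawn with one configuration at S8.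

The two levels differ in how the energy is computed, not in the structures: the geometries are those of B3LYP-D3(BJ)/def2-SVP; a reaction energy is the difference between the separate, relaxed molecules of the two sides; electronic energies in the gas phase are used throughout.

This step's reaction energy is -28.5 kcal/mol at B3LYP-D3(BJ)/def2-SVP and -31.8 kcal/mol at ωB97M-V/def2-TZVP, a shift of -3.3 kcal/mol.

Among the 289 steps counted for this class, the median shift is -4.4 kcal/mol and eight of ten fall between -5.1 kcal/mol and -2.8 kcal/mol; among those counted, this step lies inside that span.

For a further step of this class, take 4.4 kcal/mol off the value at B3LYP-D3(BJ)/def2-SVP, and the result estimates that step's reaction energy at ωB97M-V/def2-TZVP; 1.6 kcal/mol is the margin, as far as that span reaches from the median; that margin is on the change of level alone.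

Worked on this step, -28.5 kcal/mol less 4.4 kcal/mol makes -32.9 kcal/mol, where ωB97M-V/def2-TZVP gives -31.8 kcal/mol; the two values lie 1.1 kcal/mol apart, inside the margin.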